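`[CH3:7][OH:1].c1ccc(/[N:4]=[CH:2]/c2ccco2)cc1`

The imine carbon C2 carries a furan ring and one hydrogen, and the imine nitrogen N4 carries a phenyl ring; the partner is the alcohol `[CH3:7][OH:1]`, whose oxygen O1 holds the hydroxyl hydrogen H1 and whose carbon C7 holds three hydrogens, one of them named H7. The furan is a five-membered ring with one oxygen atom, joined through the carbon next to that oxygen, and the phenyl is a six-membered ring of carbon atoms. The reaction as drawn is `[CH3:7][OH:1].c1ccc(/[N:4]=[CH:2]/c2ccco2)cc1>>[CH2:7]=[O:1].c1ccc([NH:4][CH2:2]c2ccco2)cc1`. Counting atoms across the arrow, the alcohol gives up two hydrogens and becomes formaldehyde, `[CH2:7]=[O:1]`, while the imine takes them up and becomes the secondary amine `c1ccc([NH:4][CH2:2]c2ccco2)cc1`. The hydrogen on oxygen goes to nitrogen: O1-H1 breaks and H1-N4 forms. The hydrogen on carbon goes to carbon: H7-C7 breaks and H7-C2 forms. Two bonds therefore form and two break, each of them a bond to hydrogen. C7-O1 rises to a double bond, and C2-N4 drops to a single bond. As drawn, C2 ends with two hydrogens beside its furan ring, N4 ends with the former H1 beside its phenyl ring, and O1 ends with no hydrogen at all. No bond of either ring stands among the changes. In redox terms, the alcohol is oxidised and the imine is reduced, and all six bond changes belong to the same step. No structure was relaxed in a solvent: each number there rests on single points at the gas-phase geometries and is set against the gas phase; energies are electronic, at B3LYP-D3(BJ)/def2-SVP, the barrier counted from the complex of the two partners; 0.5 kcal/mol or less counts as about the same. The calculation gives this transfer of H1 and H7 a barrier of 35.9 kcal/mol in the gas phase. In acetonitrile the conductor-like model lowers the barrier by 1.0 kcal/mol and SMD lowers it by 1.2 kcal/mol. In toluene the conductor-like model lowers the barrier by 0.5 kcal/mol and SMD lowers it by 0.5 kcal/mol: both count as about the same as in the gas phase. Between the two solvents in the conductor-like model the barrier differs by 0.5 kcal/mol, which counts as about the same. The charges are IAO charges. The named atoms are O1, H1, C7 and H7 of the alcohol and C2 and N4 of the imine, and the bonds that change at them are H7-C2, H1-N4, H7-C7, O1-H1, C7-O1 and C2-N4. At the transition state the named atoms bear 0.23 e less charge, signs aside, than at the reactant end of the path. Of every 100 steps computed alike whose named atoms bear over 0.10 e less charge, signs aside, at the transition state, acetonitrile in the conductor-like model lowers the barrier in 31, leaves it about the same in 35 and raises it in 34: this step is one of the 31 with the lower barrier; in SMD acetonitrile lowers this step's barrier.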